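At the reactant end of the path, both partners carry an intact triple bond. In `COCc1ccc([C:1]#[N+:7][S-:6])cc1`, C1 is triple-bonded to N7, N7 carries a formal positive charge, and S6, joined to N7, carries a formal negative charge. C1 also holds a benzene ring, and the ring position opposite the one attached to C1 bears a methoxymethyl group. The second partner, `Cl[C:8]#[CH:9]`, is an alkyne of two carbons: C8 bears the chlorine and C9 bears the hydrogen. The whole change as drawn is `COCc1ccc([C:1]#[N+:7][S-:6])cc1.Cl[C:8]#[CH:9]>>COCc1ccc(-[c:1]2[n:7][s:6][c:8](Cl)[cH:9]2)cc1`. As drawn, from left to right, this step is a 1,3-dipolar cycloaddition of a nitrile sulfide to an alkyne.

The labels tell which atoms meet. Two bonds form, C1-C9 and S6-C8, and the drawing shows no bond breaking. C9, the carbon with the hydrogen, joins the carbon end of the first partner; C8, the carbon with the chlorine, joins the sulfur end. The drawn product holds a five-membered ring with sulfur and nitrogen as neighbours. Walking round that ring meets C1, N7, S6, C8 and C9 in turn, and C1-N7 and C9-C8 are ring bonds there. The benzene ring, its methoxymethyl group, the chlorine and the hydrogen stay on the atoms that held them.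

Energies and bond lengths belong to the calculation. What follows is electronic energy at B3LYP-D3(BJ)/def2-SVP in the gas phase wherever nothing else is named, with each barrier counted from the complex of the two partners. The charges are IAO charges and the bond orders are of Wiberg's kind, in the IAO basis.

Where does the transition state lie? The transition state lies at 22% of the stretch of the path in which the bonds change, and judged by how far the bond changes have come, the transition state is early. Along the path the bonds change in one stage.

How high does the path climb? The calculation gives a barrier of 13.9 kcal/mol in electronic energy above the complex of the two partners at B3LYP-D3(BJ)/def2-SVP in the gas phase. Beside this figure stands a barrier of 16.3 kcal/mol in electronic energy above the complex of the two partners at ωB97M-V/def2-TZVP//B3LYP-D3(BJ)/def2-SVP in the gas phase.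

How long are C1-C9 and S6-C8 at the transition state? 22% into the stretch of the path in which the bonds change, the electronic energy at B3LYP-D3(BJ)/def2-SVP in the gas phase stands at 13.9 kcal/mol above the complex of the two partners; C1-C9 is 2.32 Å long (bond order 0.22), S6-C8 is 2.75 Å long (0.21).

Which lengths and bond orders do C1-C9 and S6-C8 have on the product side of the transition state? 73% into the stretch of the path in which the bonds change, the electronic energy at B3LYP-D3(BJ)/def2-SVP in the gas phase stands at 35.7 kcal/mol below the complex of the two partners; C1-C9 is 1.62 Å long (bond order 1.01), S6-C8 is 2.23 Å long (0.84).

The point at 73% of that stretch is not the path's end: its energy stands 42.7 kcal/mol above the minimum at the product end of the path. The step as a whole carries a -78.4 kcal/mol reaction energy in electronic energy between the minima at the two ends of the path at B3LYP-D3(BJ)/def2-SVP in the gas phase. B3LYP-D3(BJ)/def2-SVP puts this step's reaction energy too high: on the same geometries ωB97M-V/def2-TZVP gives -86.3 kcal/mol.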